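What could the forecaster see, and what was hidden from it? It saw the drawn structures, the list of bonds that change, and the method; it saw no number. The reactant is `CC(C)=NNC(O)O`, with labels `C[C:4](=[N:5]N[CH:6](O)O)[CH3:8]`, and the products are `[CH2:8]=[C:4](C)[N:5]1N[C:6]1(O)O` and `[H][H]`. Read off the drawing, C6-H6 breaks and C8-H8 breaks, H6-H8 forms, and C6-N5 forms, which closes a three-membered ring of one carbon and two nitrogens. The reacting atoms make a ring of six at the saddle point.

What did the forecaster make of that? The forecaster reasoned that losing hydrogen in this manner should be costly, since two carbon-hydrogen bonds would have to give before the hydrogen-hydrogen bond could pay anything back. It reasoned that the small ring should add to the cost. The forecaster judged that the products should lie above the reactant in energy, so that the transition state would be late. The forecaster thought that both carbon-hydrogen bonds should be stretched, and that the one on the carbon bearing the two hydroxyl groups would be stretched further, since that carbon should release its hydrogen more readily.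

What has to be known to test this? The geometry comes before anything else. The calculation gives lengths of 0.89 Å for H6-H8 and 2.00 Å for C6-N5 and 1.67 Å for C6-H6 and 1.75 Å for C8-H8 at the transition state. Which of the two breaking bonds is the more stretched? The calculation's answer is that C8-H8 at the transition state, 1.75 Å, is longer than C6-H6, 1.67 Å. The forecaster's guess that C6-H6 would be stretched further does not hold.

Lengths alone do not say how far a bond has changed, and a second gauge is needed: charges are IAO charges and bond orders are Wiberg bond orders in the IAO basis, at B3LYP-D3(BJ)/def2-SVP on the data set's geometries. On the two breaking bonds, C6-H6 has made 66% of its change in bond order at the transition state, and C8-H8 has made 71% of its change in bond order. On the two forming bonds, H6-H8 has made 62% of its change in bond order, and C6-N5 has made 31% of its change in bond order. Set against each other, H6-H8 is further along than C6-N5 at the transition state. What of the four as a group? The calculation finds that the four forming and breaking bonds have made 58% of their change in bond order on average at the transition state.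

How high does the saddle point stand? A convention has to be fixed before that question can be put: what follows is electronic energy at B3LYP-D3/TZVP in the gas phase wherever nothing else is named, with each barrier counted from the reactant as the data set optimised it on its own. The energies are the RGD1 data set's own, at B3LYP-D3/TZVP; the set assigned the saddle point to this reaction with a trained classifier and reports no path followed from it at a DFT level; bond orders and charges are ours, at B3LYP-D3(BJ)/def2-SVP on the data set's geometries. The calculation gives a barrier of 110.5 kcal/mol in electronic energy at B3LYP-D3/TZVP in the gas phase (above the reactant as the data set optimised it on its own). Where do the products stand? The calculation gives a reaction energy of 53.6 kcal/mol in electronic energy at B3LYP-D3/TZVP in the gas phase (between the molecules of the two sides, each as the data set optimised it on its own). For the way back it gives a reverse barrier of 56.9 kcal/mol in electronic energy at B3LYP-D3/TZVP in the gas phase (above the separate products, each as the data set optimised it on its own).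

Now the guesses, one at a time. On the height: the blind forecast of 85.0 kcal/mol for the barrier in electronic energy at B3LYP-D3/TZVP in the gas phase (above the reactant as the data set optimised it on its own) came out 25.5 kcal/mol too low. On the look of the saddle point: the blind forecast that the transition state would be late does not hold: the transition state is central. On the bond at the carbon with the hydroxyl groups: the blind forecast of 1.55 Å for C6-H6 at the transition state came out 0.12 Å too short, which counts as a hit. On the bond at the methyl carbon: the forecast of 1.48 Å for C8-H8 came out 0.27 Å too short.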